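Start with the drawing of the 4-fluorophenyl member: `Fc1ccc([C:9]2=[C:10](F)[C:3](=[O:4])[C:8](=[O:1])[O:6]2)cc1>>[O+:1]#[C-:8].Fc1ccc([C:9](=[O:6])[C:10](F)=[C:3]=[O:4])cc1`. The starting ring has five atoms: O6, C8, C3, C10 and C9. C8 and C3 each carry a carbonyl oxygen, O1 and O4, C10 carries fluorine, and C9 carries the 4-fluorophenyl group. The bromo member has the same ring, `F[C:10]1=[C:9](Br)[O:6][C:8](=[O:1])[C:3]1=[O:4]`, with bromine on C9 in place of the aryl group. That is the one change. It sits on C9, and C9 is bonded to O6, which loses its bond to C8. C8 also loses its bond to C3 and leaves with O1 as carbon monoxide. O6 stays on C9 as a carbonyl oxygen, C9-C10 drops to a single bond, and C3 ends up as the ketene carbon.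

The forecaster reasoned that O6 would pull electron density toward itself as it became a carbonyl oxygen. It reasoned that C9 would move toward an electron-poor carbonyl carbon. The forecaster argued that a group able to feed electron density into C9 would ease the way to the transition state. It expected the aryl ring to do this well and to leave a well-stabilized ketone in the product. The forecaster thought that bromine would feed C9 only weakly and leave a poorly supported carbonyl. The forecaster expected the 4-fluorophenyl member to have the lower barrier, and it guessed a figure for the gap.

Unless the sentence names something else, read every energy as electronic energy at ωB97M-V/def2-TZVP on geometries from B3LYP-D3(BJ)/def2-SVP in the gas phase and every barrier as measured from the reactant at its lowest located minimum. The blind forecast that the 4-fluorophenyl member would have the lower barrier does not hold: the barrier in electronic energy above the reactant at its lowest located minimum at ωB97M-V/def2-TZVP//B3LYP-D3(BJ)/def2-SVP in the gas phase for the 4-fluorophenyl member, 33.2 kcal/mol, is higher than that for the bromo member, 22.2 kcal/mol. On the size of the difference, the blind forecast of 2.5 kcal/mol for the gap by which the 4-fluorophenyl member would lie below the other, both barriers taken in electronic energy above the reactant at its lowest located minimum at ωB97M-V/def2-TZVP//B3LYP-D3(BJ)/def2-SVP in the gas phase, came out 13.5 kcal/mol too large. Between the two members, the barrier in electronic energy above the reactant at its lowest located minimum at ωB97M-V/def2-TZVP//B3LYP-D3(BJ)/def2-SVP in the gas phase of the bromo member lies 11.0 kcal/mol below that of the 4-fluorophenyl member.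

Now the transition states, one bond at a time. The group on C9 sits one atom away from O6. The next bond to ask about is O6-C8. O6-C8 at the transition state of the 4-fluorophenyl member, 2.24 Å, and that bond at the transition state of the bromo member, 2.25 Å, are about the same. The other bond to C8 is C8-C3. C8-C3 at the transition state of the bromo member, 2.01 Å, is shorter than that bond at the transition state of the 4-fluorophenyl member, 2.25 Å.

Bond orders come next: the bond orders are of Wiberg's kind, in the IAO basis, at B3LYP-D3(BJ)/def2-SVP. The mean share of their change in bond order that the two breaking bonds have made at the transition state of the 4-fluorophenyl member, 79%, is larger than that at the transition state of the bromo member, 70%. Within the bromo member, at the transition state of the bromo member, C8-C3 is less advanced than O6-C8. As for how evenly the two bonds change, the synchronicity at the transition state of the 4-fluorophenyl member, 0.92, is larger than that at the transition state of the bromo member, 0.77. On the position along the path, the transition state is late in both members.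

The step ends at carbon monoxide and a ketene, `O=C=C(F)C(=O)c1ccc(F)cc1` in the one member and `O=C=C(F)C(=O)Br` in the other. The reaction energy in electronic energy between the separate, relaxed molecules of the two sides at ωB97M-V/def2-TZVP//B3LYP-D3(BJ)/def2-SVP in the gas phase for the bromo member, 10.7 kcal/mol, is lower than that for the 4-fluorophenyl member, 23.2 kcal/mol.

Does the C8-C3 distance at the transition state go along with the barrier here?

In this pair the lower barrier in electronic energy above the reactant at its lowest located minimum at ωB97M-V/def2-TZVP//B3LYP-D3(BJ)/def2-SVP in the gas phase goes with the shorter C8-C3 distance at the transition state.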